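How does `C[C:4]1=[CH:6][C:5](=O)[C@H:2]1c1ccco1>>C/[C:4]([CH:6]=[C:5]=O)=[CH:2]\c1ccco1` run, and how high is the climb along the way?

C5-C2 has to break, and it is the one bond lost; no bond has to be made between atoms that were apart. The other changes fall on bonds already present: C5-C6 rises to a double bond, C4-C2 rises to a double bond, and C6-C4 drops to a single bond.

Let us read the drawing slowly. The reactant holds a four-membered ring with a ketone carbonyl and one double bond in it. Go round that ring by the labels: C2 is joined to C4 and to C5, C4 is double-bonded to C6, and C6 is joined to C5. C2 carries the furan ring and a hydrogen, C4 carries the methyl group, C6 a hydrogen, and C5 the carbonyl oxygen. On the right-hand side the four-membered ring is gone. C5 now stands between C6 and the oxygen, with a double bond on each side, and C2, with its furan ring, is attached to C4 by a double bond in an open chain. So the bonds that change all lie among four carbons, C2, C4, C5 and C6, and the furan ring and the methyl group stay outside that list.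

The step drawn here, read from left to right, is an electrocyclic ring opening of a cyclobutenone to a vinylketene.

Now we can walk along the path, and for that walk we need two conventions. What follows is electronic energy at B3LYP-D3(BJ)/def2-SVP in the gas phase wherever nothing else is named, with each barrier counted from the minimum at the reactant end of the path. For the bonds, the bond orders are of Wiberg's kind, in the IAO basis.

Watch C5-C2, the bond that breaks. In the calculation, at 2% of the stretch of the path in which the bonds change the electronic energy at B3LYP-D3(BJ)/def2-SVP in the gas phase is 6.6 kcal/mol above the minimum at the reactant end of the path, with C5-C2 at 1.66 Å (bond order 0.82).

How high is the top of the climb? The calculation finds a barrier in electronic energy above the minimum at the reactant end of the path at B3LYP-D3(BJ)/def2-SVP in the gas phase that comes to 19.1 kcal/mol. Beside it stands a barrier in electronic energy above the minimum at the reactant end of the path at ωB97M-V/def2-TZVP//B3LYP-D3(BJ)/def2-SVP in the gas phase that comes to 24.1 kcal/mol.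

Where does the transition state lie? The transition state comes at 57% of the stretch of the path in which the bonds change, and judged by how far the bond changes have come, the transition state is central.

How far along does C5-C2 give way? C5-C2 is half changed at 53% of the stretch of the path in which the bonds change.

In how many stages does the path run? The path runs in one stage.

Now look again at C5-C2. Along the computed path, at 99% of the stretch of the path in which the bonds change the electronic energy at B3LYP-D3(BJ)/def2-SVP in the gas phase is 8.9 kcal/mol above the minimum at the reactant end of the path, with C5-C2 at 2.52 Å (bond order 0.09). The point at 99% of that stretch is not the path's end: its energy stands 13.1 kcal/mol above the minimum at the product end of the path. The computed step has a reaction energy of -4.2 kcal/mol in electronic energy between the minima at the two ends of the path at B3LYP-D3(BJ)/def2-SVP in the gas phase.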